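In `[CH2:4]=[N+:1]=[N-:8].COC(=O)[C:6](NC(C)=O)=[CH2:9]>>COC(=O)[C@:6]1(NC(C)=O)[CH2:4][N:1]=[N:8][CH2:9]1` the bonds to be made are C4-C6 and N8-C9. No bond breaks outright as drawn: C4-N1 drops to a single bond, and C6-C9 drops to a single bond. N1-N8 is drawn as a double bond on both sides of the arrow. Reading the left side atom by atom gives a chain of three in diazomethane: C4 is a methylene carbon bearing two hydrogens, N1 is the central nitrogen with a formal positive charge, and N8 is the terminal nitrogen with a formal negative charge. The alkene has two distinct carbons. C9 is a methylene end, bearing two hydrogens, whereas C6 bears the methyl ester group through its carbonyl carbon and the acetamido group through its nitrogen. The two ends of the chain each take one alkene carbon: the carbon end, C4, joins the substituted carbon C6, and the nitrogen end, N8, joins the methylene carbon C9. On the right side of the arrow, the atoms C6, C4, N1, N8 and C9 close a five-membered ring, so the product is a cyclic azo compound. Both nitrogens are neutral there, each bonded to one methylene carbon and to the other nitrogen. C6 carries no hydrogen on either side of the arrow, and in the product it has four neighbours: C4, C9, the ester carbon and the amide nitrogen. No hydrogen moves anywhere, and the ester and acetamido groups stay on C6 as drawn. At the transition state of this step the ester carbonyl group is s-trans to the reacting C6-C9 double bond, and the reacting atoms form a ring of five atoms. How high does this saddle point lie? No structure was relaxed in a solvent: each number there rests on single points at the gas-phase geometries and is set against the gas phase; energies are electronic, at B3LYP-D3(BJ)/def2-SVP, the barrier counted from the complex of the two partners; 0.5 kcal/mol or less counts as about the same. The calculation gives a barrier of 18.3 kcal/mol in the gas phase for this step. In the conductor-like model acetonitrile lowers the barrier by 0.6 kcal/mol and toluene lowers it by 0.3 kcal/mol: the second counts as about the same as in the gas phase. In SMD acetonitrile lowers the barrier by 0.8 kcal/mol and toluene lowers it by 0.3 kcal/mol: the second counts as about the same as in the gas phase. Which of the two continuum models is used, the conductor-like one or SMD, moves the barrier by no more than 0.5 kcal/mol for either solvent. The charges are IAO charges. The labelled atoms are, as drawn, the methylene carbon C4, the two nitrogens N1 and N8, and the alkene carbons C6 and C9: C4-C6 and N8-C9 form, while C4-N1 and C6-C9 drop to a single bond. The labelled atoms bear 0.40 e less charge, whatever its sign, at the transition state than at the reactant end of the path. Of every 100 steps computed alike whose labelled atoms bear over 0.10 e less charge, signs aside, at the transition state, acetonitrile in the conductor-like model lowers the barrier in 30, leaves it about the same in 35 and raises it in 35: this step is one of the 30 with the lower barrier; in SMD acetonitrile lowers this step's barrier.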